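What happens along the path of the reaction `Cc1ccc[n:8]c1.C#C[CH2:6][Br:7]>>C#C[CH2:6][n+:8]1cccc(C)c1.[Br-:7]`, and how high is its barrier?

N8 is the ring nitrogen of `Cc1ccc[n:8]c1` and carries no substituent; both of its ring neighbours bear hydrogen, and the methyl group stands on the ring carbon next but one to N8. C6 in `C#C[CH2:6][Br:7]` is a methylene carbon that bears Br7 and the alkyne group. In the same step N8-C6 forms and C6-Br7 breaks. N8 ends as a positively charged ring nitrogen, and Br7 leaves as bromide. The step drawn here, read from left to right, is a Menshutkin-type alkylation of an azine at nitrogen by an alkyl halide.

The methyl group should raise the nucleophilicity of N8 slightly, the alkyne should lower the barrier at C6, and bromide should be a good leaving group. The forecaster concluded that the step should be fairly easy for a neutral nucleophile. The forecaster reasoned that C6-Br7 would change earlier than N8-C6, since the medium would stabilise the charged product and the alkyne would help C6 to carry positive charge. The forecaster reasoned that a step from neutral partners to an ion pair would be endothermic, and it concluded that the transition state would be late. The forecaster expected one saddle with no intermediate plateau, so the path should run in one stage.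

What follows is electronic energy at B3LYP-D3(BJ)/ma-def2-SVP (with p functions on hydrogen) in a conductor-like polarizable continuum model of acetonitrile wherever nothing else is named, with each barrier counted from the complex of the two partners; the geometries were optimised in that medium too. The bond orders are of Wiberg's kind, in the IAO basis and the charges are IAO charges.

Where does the transition state lie? The transition state comes at 41% of the stretch of the path in which the bonds change. The bonds to look at there are N8-C6 and C6-Br7: at 41% of the stretch of the path in which the bonds change the electronic energy at B3LYP-D3(BJ)/ma-def2-SVP (with p functions on hydrogen) in a conductor-like polarizable continuum model of acetonitrile is 9.5 kcal/mol above the complex of the two partners, with N8-C6 at 2.25 Å (bond order 0.27), C6-Br7 at 2.48 Å (0.47). The blind forecast that the transition state would be late does not hold: judged by how far the bond changes have come at the transition state, 39% on average (under 40% early, over 60% late), the transition state is early; the per cent of the stretch says where it lies on the way, which is another measure.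

How high is the barrier? The calculation gives a barrier in electronic energy above the complex of the two partners at ωB97M-V/def2-TZVP//B3LYP-D3(BJ)/ma-def2-SVP (with p functions on hydrogen) in a conductor-like polarizable continuum model of acetonitrile that comes to 16.8 kcal/mol. Beside it stands a barrier in electronic energy above the complex of the two partners at B3LYP-D3(BJ)/ma-def2-SVP (with p functions on hydrogen) in a conductor-like polarizable continuum model of acetonitrile that comes to 9.5 kcal/mol. The blind forecast of 22.0 kcal/mol for the barrier in electronic energy above the complex of the two partners at B3LYP-D3(BJ)/ma-def2-SVP (with p functions on hydrogen) in a conductor-like polarizable continuum model of acetonitrile was 12.5 kcal/mol too high.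

The blind forecast that the path would run in one stage holds: the path runs in one stage. As to the sequence, the forecast that C6-Br7 would change before N8-C6 along the path has the numbers leaning in its favour: they put C6-Br7 ahead, though not by enough on every measure for a firm call.

Then, for N8-C6 and C6-Br7, at 97% of the stretch of the path in which the bonds change the electronic energy at B3LYP-D3(BJ)/ma-def2-SVP (with p functions on hydrogen) in a conductor-like polarizable continuum model of acetonitrile is 12.5 kcal/mol below the complex of the two partners, with N8-C6 at 1.64 Å (bond order 0.83), C6-Br7 at 3.02 Å (0.04). At 97% of that stretch the path is not yet at its end: the energy there lies 12.1 kcal/mol above the minimum at the product end of the path. The step has a reaction energy of -24.6 kcal/mol in electronic energy between the minima at the two ends of the path at B3LYP-D3(BJ)/ma-def2-SVP (with p functions on hydrogen) in a conductor-like polarizable continuum model of acetonitrile. The blind forecast that the step would be endothermic does not hold at this level.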